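I start with the groups on the reacting atoms in `N#CC[C:8]#[N+:4][S-:1].C[C:5](C)=[CH:2]c1ncco1>>C[C:5]1(C)[S:1][N:4]=[C:8](CC#N)[C@H:2]1c1ncco1`. Two methyl groups sit on C5. An oxazole ring and one hydrogen sit on C2. A cyanomethyl group sits on C8. N4 carries the positive formal charge and S1 carries the negative one.

Now the bonds. C8-C2 forms. S1-C5 forms. C2-C5 drops to a single bond. C8-N4 drops to a double bond. The drawn product has a ring of five atoms, and the oxazole ring stays on it.

The step drawn here, read from left to right, is a 1,3-dipolar cycloaddition of a nitrile sulfide to an alkene.

What could one say before any calculation? The forecaster judged the nitrile sulfide a reactive dipole with a weak sulfur-nitrogen linkage. It reasoned that such a dipole would react readily. The forecaster expected the two methyl groups on C5 to add to the barrier. It expected a release of energy from a ring with two ordinary single bonds and a carbon-nitrogen double bond. It argued that electronic energies with no entropy correction would make the barrier look low and the reaction look strongly exothermic.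

I want the height of the saddle point now. I will take the barrier itself, then its zero, then its level. One convention comes with it. What follows is electronic energy at ωB97M-V/def2-TZVP on geometries from B3LYP-D3(BJ)/def2-SVP in the gas phase wherever nothing else is named, with each barrier counted from the separated molecules.

The calculation finds a barrier in electronic energy above the separated molecules at ωB97M-V/def2-TZVP//B3LYP-D3(BJ)/def2-SVP in the gas phase that comes to 6.7 kcal/mol. The blind forecast of 12.0 kcal/mol for the barrier in electronic energy above the separated molecules at ωB97M-V/def2-TZVP//B3LYP-D3(BJ)/def2-SVP in the gas phase was 5.3 kcal/mol too high.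

Now I move the zero. From the same saddle point I now read a barrier in electronic energy above the complex of the two partners at ωB97M-V/def2-TZVP//B3LYP-D3(BJ)/def2-SVP in the gas phase that comes to 16.4 kcal/mol. I check the distance between the two zeros on the geometry's own footing. Counted from the complex of the two partners the barrier in electronic energy at B3LYP-D3(BJ)/def2-SVP in the gas phase is 12.4 kcal/mol higher than counted from the separated molecules. One caution: in a basis of this size each partner borrows the other's basis functions once the two are close, which lowers the complex and the transition state by a few kcal/mol against the separated molecules (basis-set superposition).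

Next I keep every structure as it stands and change only the way the energy is evaluated. With the saddle point and the minima on both sides kept as optimised at B3LYP-D3(BJ)/def2-SVP, the barrier in electronic energy above the separated molecules in the gas phase comes to 2.0 kcal/mol at B3LYP-D3(BJ)/def2-SVP, 13.9 kcal/mol at B3LYP/6-31G(d), 5.3 kcal/mol at B3LYP-D3(BJ)/def2-TZVP, 7.8 kcal/mol at ωB97X-D/6-311+G(d,p) and 6.7 kcal/mol at ωB97M-V/def2-TZVP. I go through the shifts one at a time, with the same starting level each time. Going from B3LYP-D3(BJ)/def2-SVP to B3LYP/6-31G(d)//B3LYP-D3(BJ)/def2-SVP, in electronic energy in the gas phase, raises the barrier, counted from the separated molecules, by 11.9 kcal/mol. Going from B3LYP-D3(BJ)/def2-SVP to B3LYP-D3(BJ)/def2-TZVP//B3LYP-D3(BJ)/def2-SVP, in electronic energy in the gas phase, raises the barrier, counted from the separated molecules, by 3.3 kcal/mol. Going from B3LYP-D3(BJ)/def2-SVP to ωB97X-D/6-311+G(d,p)//B3LYP-D3(BJ)/def2-SVP, in electronic energy in the gas phase, raises the barrier, counted from the separated molecules, by 5.8 kcal/mol.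

That settles the climb for me. I turn to where the step leads, the five-membered ring.

The step has a reaction energy in electronic energy between the minima at the two ends of the path at ωB97M-V/def2-TZVP//B3LYP-D3(BJ)/def2-SVP in the gas phase that comes to -42.9 kcal/mol. It also has a reaction energy in electronic energy between the minima at the two ends of the path at B3LYP-D3(BJ)/def2-SVP in the gas phase that comes to -30.2 kcal/mol. The two sides show a reaction energy in electronic energy between the separate, relaxed molecules of the two sides at ωB97M-V/def2-TZVP//B3LYP-D3(BJ)/def2-SVP in the gas phase that comes to -56.6 kcal/mol. The blind forecast of -45.0 kcal/mol for the reaction energy in electronic energy between the separate, relaxed molecules of the two sides at ωB97M-V/def2-TZVP//B3LYP-D3(BJ)/def2-SVP in the gas phase was 11.6 kcal/mol too high.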